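Let us begin with the bonds, and you can follow them on `N[C:8](C/[CH:7]=[CH:6]/O)=[O:4]>>N[C@:8]12C[C@H:7]1[C@H:6](O)[O:4]2`. C8-C7 forms and C6-O4 forms. The alkene bond C6-C7 drops to a single bond, and the carbonyl bond C8-O4 drops to a single bond as well. The reactant `N[C:8](=[O:4])C/[CH:7]=[CH:6]/O` is an open chain: an amide carbon C8, then a methylene group, then the alkene carbons C7 and C6, with a hydroxyl group on C6. What comes out of it? The product `N[C@:8]12C[C@H:7]1[C@H:6](O)[O:4]2` is a bicycle in which a three-membered carbon ring and a four-membered ring holding O4 share an edge. At the saddle point the reacting atoms C8, C7, C6 and O4 form a ring of four atoms.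

The saddle point and the minima on both sides of it were optimised at B3LYP-D3(BJ)/def2-SVP in the gas phase. Every other level you will hear about is a single point on those geometries. Before any energy appears you need the convention: energies are given in electronic energy at B3LYP-D3(BJ)/def2-SVP in the gas phase, unless something else is named, and a barrier is counted from the minimum at the reactant end of the path.

Now the questions. How high is the barrier of this step? And how much does that number move when you keep the geometries and change the level?

Take the shifts one level after another, beginning with the geometry's own functional stripped of its dispersion term. The calculation finds that going from B3LYP-D3(BJ)/def2-SVP to B3LYP/def2-SVP//B3LYP-D3(BJ)/def2-SVP, in electronic energy in the gas phase, moves the barrier, counted from the minimum at the reactant end of the path, by 0.0 kcal/mol, which counts as about the same. What about a different functional and a triple-zeta basis set? Here going from B3LYP-D3(BJ)/def2-SVP to M06-2X/def2-TZVP//B3LYP-D3(BJ)/def2-SVP, in electronic energy in the gas phase, moves the barrier, counted from the minimum at the reactant end of the path, by 0.5 kcal/mol, which counts as about the same. One level remains, and for it going from B3LYP-D3(BJ)/def2-SVP to ωB97M-V/def2-TZVP//B3LYP-D3(BJ)/def2-SVP, in electronic energy in the gas phase, lowers the barrier, counted from the minimum at the reactant end of the path, by 1.2 kcal/mol.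

With the shifts in hand you can look at the barriers themselves, in the same order of levels: on the geometries optimised at B3LYP-D3(BJ)/def2-SVP, the saddle point's and those of the minima on both sides, the barrier in electronic energy above the minimum at the reactant end of the path in the gas phase comes to 62.6 kcal/mol at B3LYP-D3(BJ)/def2-SVP, 62.7 kcal/mol at B3LYP/def2-SVP, 62.1 kcal/mol at M06-2X/def2-TZVP and 61.4 kcal/mol at ωB97M-V/def2-TZVP.

Where does the product end of the path lie? Go through the levels once again. The geometry's own level has a reaction energy of 45.3 kcal/mol in electronic energy between the minima at the two ends of the path at B3LYP-D3(BJ)/def2-SVP in the gas phase. Next comes a reaction energy of 45.1 kcal/mol in electronic energy between the minima at the two ends of the path at B3LYP/def2-SVP//B3LYP-D3(BJ)/def2-SVP in the gas phase. The third level yields a reaction energy of 38.6 kcal/mol in electronic energy between the minima at the two ends of the path at M06-2X/def2-TZVP//B3LYP-D3(BJ)/def2-SVP in the gas phase. The fourth level ends the round with a reaction energy of 39.7 kcal/mol in electronic energy between the minima at the two ends of the path at ωB97M-V/def2-TZVP//B3LYP-D3(BJ)/def2-SVP in the gas phase.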